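In `Fc1ccccc1[C:5]1([C:3](=[O:8])[N-:7][Cl:2])CCC1>>Fc1ccccc1[C:5]1([N:7]=[C:3]=[O:8])CCC1.[Cl-:2]`, the left-hand species is an anion whose N7 carries the formal negative charge. N7 bears the chlorine Cl2 and is joined to the carbonyl carbon C3, which holds O8. C3 stands on C5, a ring carbon that also bears a phenyl group with fluorine on the position next to the point of attachment. The reactant contains a four-membered carbon ring. On the right, C5 is bonded to N7, the atoms N7, C3 and O8 make up the isocyanate group, and chloride stands alone with the negative charge. The drawings therefore demand three changes among the sigma framework: C5-N7 forms, C5-C3 breaks and N7-Cl2 breaks. In the same step, C3-N7 rises to a double bond. C5 keeps its ring and its aryl group on both sides.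

The step drawn here, read from left to right, is a Hofmann rearrangement of an N-haloamide anion to an isocyanate and a halide ion.

How high is the saddle point between these two ends? What number does it carry as bare electronic energy, and what numbers does it carry as zero-point-corrected energy, enthalpy and free energy? How far does a free-energy barrier depend on the treatment of low modes and on the standard state? Where does the step end in energy?

The saddle point of this step carries several numbers, each correct for its own kind of energy. Unless the sentence names something else, read every energy as electronic energy at ωB97M-V/def2-TZVP on geometries from B3LYP-D3(BJ)/ma-def2-SVP (with p functions on hydrogen) in a conductor-like polarizable continuum model of water and every barrier as measured from the reactant at its lowest located minimum; the geometries were optimised in that medium too. The bare electronic energy gives the step a barrier of 22.0 kcal/mol above the reactant at its lowest located minimum, in electronic energy at ωB97M-V/def2-TZVP//B3LYP-D3(BJ)/ma-def2-SVP (with p functions on hydrogen) in a conductor-like polarizable continuum model of water. Zero-point energy enters next, and the step then has a barrier of 20.3 kcal/mol above the reactant at its lowest located minimum, in electronic energy with zero-point energy at ωB97M-V/def2-TZVP//B3LYP-D3(BJ)/ma-def2-SVP (with p functions on hydrogen) in a conductor-like polarizable continuum model of water. Enthalpy is the next kind of energy, and with it the calculation assigns a barrier of 20.6 kcal/mol above the reactant at its lowest located minimum, in enthalpy at ωB97M-V/def2-TZVP//B3LYP-D3(BJ)/ma-def2-SVP (with p functions on hydrogen) in a conductor-like polarizable continuum model of water. Free energy comes after that, with a barrier of 19.9 kcal/mol above the reactant at its lowest located minimum, in free energy (harmonic, 1 atm) at ωB97M-V/def2-TZVP//B3LYP-D3(BJ)/ma-def2-SVP (with p functions on hydrogen) in a conductor-like polarizable continuum model of water. For the same saddle point, the barrier, counted from the reactant at its lowest located minimum, falls by 2.1 kcal/mol when free energy (harmonic, 1 atm) takes the place of electronic energy at B3LYP-D3(BJ)/ma-def2-SVP (with p functions on hydrogen) in a conductor-like polarizable continuum model of water.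

The low modes are the next setting to vary. Treated after Grimme, they give the step a barrier of 19.9 kcal/mol above the reactant at its lowest located minimum, in free energy (low modes after Grimme, 1 atm) at ωB97M-V/def2-TZVP//B3LYP-D3(BJ)/ma-def2-SVP (with p functions on hydrogen) in a conductor-like polarizable continuum model of water. The standard state of a free energy for a dissolved species is the reference pressure or concentration to which that free energy is referred. With the other reference, the Grimme treatment yields a barrier of 19.9 kcal/mol above the reactant at its lowest located minimum, in free energy (low modes after Grimme, 1 M) at ωB97M-V/def2-TZVP//B3LYP-D3(BJ)/ma-def2-SVP (with p functions on hydrogen) in a conductor-like polarizable continuum model of water. The harmonic treatment at that reference yields a barrier of 19.9 kcal/mol above the reactant at its lowest located minimum, in free energy (harmonic, 1 M) at ωB97M-V/def2-TZVP//B3LYP-D3(BJ)/ma-def2-SVP (with p functions on hydrogen) in a conductor-like polarizable continuum model of water.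

The path ends with a reaction energy of -38.6 kcal/mol between the minima at the two ends of the path, in electronic energy at ωB97M-V/def2-TZVP//B3LYP-D3(BJ)/ma-def2-SVP (with p functions on hydrogen) in a conductor-like polarizable continuum model of water. The same path shows a reaction energy of -46.4 kcal/mol between the minima at the two ends of the path, in electronic energy at B3LYP-D3(BJ)/ma-def2-SVP (with p functions on hydrogen) in a conductor-like polarizable continuum model of water.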